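`C=[C:3](C/[N:5]=[C:9](/C)N)[NH:8]C`

C3 carries three groups: a terminal methylene group joined by a double bond, the nitrogen N8, and a methylene link that runs to N5. N8 bears one hydrogen and a methyl group. N5 is double-bonded to C9, and C9 bears a methyl group and an amino group. The reaction as drawn is `C=[C:3](C/[N:5]=[C:9](/C)N)[NH:8]C>>C=[C:3]1C[N:5]1[C:9](C)(N)[NH:8]C`. Its class: steps of two public data sets, computed anew, in which bonds between the same elements form, break and change their order in the same pattern.

What is the reactant? As drawn, it holds two functions on one chain: an enamine, in which N8 stands on the alkene carbon C3, and an amidine, in which C9 carries the double-bonded N5 and the amino nitrogen. The methylene link is the one atom between C3 and N5.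

Which bonds change? Two bonds form and one breaks. N8-C3 breaks, and N8-C9 forms, a new bond that places N8 on the amidine carbon. C3-N5 forms as well, a new bond between the enamine carbon and the imine nitrogen of the amidine. C9-N5 drops to a single bond.

What ring do the reacting atoms make at the saddle point? C3, N5, C9 and N8 form a ring of four atoms there. Its four sides are the four bonds that change: N8-C3, N8-C9, C3-N5 and C9-N5.

What is new in the product? C3, N5 and the methylene link make up a ring of three atoms, and C3 keeps its double bond to the terminal methylene group outside that ring. The ring nitrogen N5 bears C9. C9 now has four single bonds: to N5, to N8, to its methyl group and to its amino group. N8 bears C9, its hydrogen and its methyl group.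

Barriers from the minimum at the reactant end of the path, in electronic energy, in the gas phase, on geometries optimised at B3LYP-D3(BJ)/def2-SVP. This step's barrier reads 92.1 kcal/mol at B3LYP/def2-SVP and 90.1 kcal/mol at B3LYP-D3(BJ)/def2-SVP, a move by -2.0 kcal/mol. Eight of ten of the 101 steps of its class computed alike show a move between -1.7 kcal/mol and +0.2 kcal/mol, with a median of -0.6 kcal/mol: this step lies under the lower end of that span. In eight of ten or more of these steps the class's median, added to the barrier at B3LYP/def2-SVP, gave the barrier at B3LYP-D3(BJ)/def2-SVP to within 1.1 kcal/mol: on a next step of the class computed alike allow for that much. On this step itself 92.1 kcal/mol with the median added gives 91.5 kcal/mol, 1.4 kcal/mol from the 90.1 kcal/mol at B3LYP-D3(BJ)/def2-SVP: outside that allowance; without the median added the miss is 2.0 kcal/mol; this step is one of the 101 steps counted.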